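`C[C:9]1(C)[O:5][CH:6]=[C:3]1c1cccc([N+](=O)[O-])c1>>C[C:9](C)=[C:3](c1cccc([N+](=O)[O-])c1)[CH:6]=[O:5]`

`CCC(=O)[C:3]1=[CH:6][O:5][C:9]1(C)C>>CCC(=O)[C:3]([CH:6]=[O:5])=[C:9](C)C`

The pair shown is made of two reactions of a single class: from left to right as drawn, a four-electron ring opening of a 2H-oxete each time.

Both reactions share one core change, and the review of this case starts there. Each left-hand side holds a four-membered ring of three carbon atoms and one oxygen atom, with one double bond inside the ring and two methyl groups on a single ring carbon. The ring atoms are C3, C6, O5 and C9; the double bond joins C3 and C6, O5 bridges C6 and C9, and C9 carries the two methyl groups. Each right-hand side has lost that ring: it is an open-chain aldehyde in which O5 is the carbonyl oxygen on C6, and C9 is the carbon that carries the two methyl groups at the far end of a carbon-carbon double bond from C3. The same bond changes hold for both reactions. The O5-C9 bond breaks. O5-C6 rises to a double bond. C3-C9 rises to a double bond. C6-C3 drops to a single bond.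

The one group that is changed sits on C3 on both sides, directly on an atom whose bonds change. On the left, C3 bonds to the ring atoms C6 and C9; on the right, it bonds to C6 and C9 in the open chain. In the 3-nitrophenyl member, a ring carbon of the benzene ring is bonded to C3, and the nitro group stands further off on that ring. In the propanoyl member, the carbonyl carbon of the propanoyl group is bonded to C3, and the ethyl end of that group stands further off.

The same structures, those optimised at B3LYP-D3(BJ)/def2-SVP, are used at both levels; one definition serves both members: right-hand side less left-hand side, taken between the reactant and the product, each at its lowest located minimum; lower means more negative or less positive, and a lower member is named only where the two differ by more than 1.0 kcal/mol; only the level changes; the reaction energies stay electronic and in the gas phase.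

For the reaction energy at B3LYP-D3(BJ)/def2-SVP the calculation returns -18.2 kcal/mol for the 3-nitrophenyl member and -16.0 kcal/mol for the propanoyl member: a difference of 2.2 kcal/mol, and the 3-nitrophenyl member lies lower.

At B3LYP-D3(BJ)/def2-TZVP, -19.3 kcal/mol is computed as the reaction energy of the 3-nitrophenyl member, -16.6 kcal/mol as that of the propanoyl member; the difference comes to 2.7 kcal/mol, and the lower value belongs to the 3-nitrophenyl member.

Subtracting the 3-nitrophenyl member's reaction energy from the propanoyl member's gives the energy of a formal exchange: the propanoyl member's reaction forwards, the 3-nitrophenyl member's backwards.

From B3LYP-D3(BJ)/def2-SVP to B3LYP-D3(BJ)/def2-TZVP, -1.1 kcal/mol is the shift of the 3-nitrophenyl member's reaction energy and -0.6 kcal/mol that of the propanoyl member's; the difference between the two changes by 0.5 kcal/mol, from +2.2 kcal/mol to +2.7 kcal/mol.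

For this class the count runs over 368 pairs, which draw on 264 reactions: one reaction energy shifts by 0.9 kcal/mol and a pair's difference by 0.6 kcal/mol (median sizes); in eight pairs out of ten the difference changes by 1.2 kcal/mol at most; a lower member can be named at B3LYP-D3(BJ)/def2-SVP in 303 pairs: at B3LYP-D3(BJ)/def2-TZVP the same member is lower in 286, the other in none, and the call is too close in 17; that count includes this pair.

If a further pair from the class is to be judged, no correction is applied: the difference at B3LYP-D3(BJ)/def2-SVP is taken over at B3LYP-D3(BJ)/def2-TZVP, and eight times out of ten that misses by 1.2 kcal/mol or less; the ranking is kept in 286 of 303 ranked pairs; for a single reaction energy the median shift is 0.9 kcal/mol, above the difference's 0.6 kcal/mol yet under two times that; agreement between the two settings is counted; the accuracy of either level is a separate matter.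

For this pair the rule is off by 0.5 kcal/mol, a miss within the 1.2 kcal/mol that covers eight pairs in ten; and the 3-nitrophenyl member keeps the lower reaction energy from B3LYP-D3(BJ)/def2-SVP to B3LYP-D3(BJ)/def2-TZVP.

How often such an estimate holds was counted on some computed cases of the class; for further cases it may hold less often.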